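Which bonds have to be made and broken, between which labelled atoms, in `O=c1o[cH:6][cH:9][cH:3][cH:1]1.CC(=O)N(C)[CH:7]=[CH2:5]>>CC(=O)N(C)[C@@H:7]1[C@@H:6]2OC(=O)[C@@H:1]([CH:3]=[CH:9]2)[CH2:5]1`?

The step drawn here, read from left to right, is a Diels-Alder reaction of a 2-pyrone with an alkene.

Two bonds form: C1-C5 and C6-C7. C5-C7 drops to a single bond, C1-C3 drops to a single bond, and C9-C6 drops to a single bond. C3-C9 rises to a double bond.

Which molecules stand on the left? One is the pyrone, a six-membered ring of five carbons and one oxygen, with a carbonyl group on a ring carbon next to that oxygen. The other is the alkene, an amide whose nitrogen carries an acetyl group, a methyl group and a vinyl group.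

What sits at C1, C5, C6 and C7? C6 is bonded to the ring oxygen, and C1 to the carbonyl carbon. C7 carries the amide nitrogen, and C5 is a methylene end.

Which molecule stands on the right? It is a single bridged bicyclic lactone with C1 and C6 as its bridgeheads. Three bridges of two atoms each join them: C3 and C9, C5 and C7, and the carbonyl carbon with the lactone oxygen.

Each reaction energy is taken between the separate, relaxed molecules of the two sides; all energies are electronic energies in the gas phase; only the level of the energy changes: the geometries are those of B3LYP-D3(BJ)/def2-SVP.

This step's reaction energy is -20.6 kcal/mol at B3LYP-D3(BJ)/def2-SVP and -25.6 kcal/mol at ωB97M-V/def2-TZVP, a shift of -5.0 kcal/mol.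

In this class, with 317 steps counted, shifts run from -6.4 kcal/mol to -4.2 kcal/mol in eight cases of ten, with a median of -5.2 kcal/mol; among those counted, this step lies inside that span.

For a further step in this class, the reaction energy at ωB97M-V/def2-TZVP is estimated as the one at B3LYP-D3(BJ)/def2-SVP less 5.2 kcal/mol, usually to within 1.2 kcal/mol (how far the span above reaches from its median); what the margin covers is the shift's spread among the counted steps, not the error of either level.

On this step: -20.6 kcal/mol less 5.2 kcal/mol gives -25.8 kcal/mol, against -25.6 kcal/mol at ωB97M-V/def2-TZVP; 0.2 kcal/mol apart, inside the margin.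

How often such an estimate holds was counted on some computed cases of the class; for further cases it may hold less often.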